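Start with what you can read off the drawing. The diene is `Br[C:8]([CH:7]=[CH2:4])=[CH2:5]`: bromine sits on C8, an inner carbon, next to the methylene end C5, while the other methylene end, C4, hangs on C7. The aldehyde is `C[Si](C)(C)C[CH:1]=[O:6]`: C1 carries a hydrogen and a trimethylsilylmethyl group, and O6 is bound to C1 alone.

Where can these two join? C1 and O6 must each find a methylene end of the diene, and there are two ways to do it. On the meta paths C5 bonds to C1 and C4 bonds to O6, as in `Br[C:8]([CH:7]=[CH2:4])=[CH2:5].C[Si](C)(C)C[CH:1]=[O:6]>>C[Si](C)(C)C[C@H:1]1[CH2:5][C:8](Br)=[CH:7][CH2:4][O:6]1`. On the para paths C4 bonds to C1 and C5 bonds to O6, as in `Br[C:8]([CH:7]=[CH2:4])=[CH2:5].C[Si](C)(C)C[CH:1]=[O:6]>>C[Si](C)(C)C[C@@H:1]1[CH2:4][CH:7]=[C:8](Br)[CH2:5][O:6]1`. Either way two bonds form and a ring of six atoms closes. In both products C1-O6, C4-C7 and C5-C8 drop to single bonds and C8-C7 rises to a double bond, with the bromine still on C8. Each of the two ways comes as an endo and an exo path, so you have four paths from one pair of molecules.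

What would you guess from the structures alone? The forecaster reasoned that positive charge would gather on the diene at the saddle point. It reasoned that on the meta paths the lone pairs of bromine could feed that charge. It reasoned that on the para paths the bromine would stand at the centre of the allyl unit and could only pull on the charge. The forecaster argued that the meta pair should therefore have the lower barriers. The forecaster judged that the silylmethyl group would cost energy in the endo arrangement and that exo should lie below endo within each pair. The forecaster expected that the split between meta and para would exceed the split between endo and exo.

The level is ωB97M-V/def2-TZVP//B3LYP-D3(BJ)/def2-SVP in the gas phase, the energies are given in electronic energy and a barrier is counted from the separated molecules, unless something else is named. On the four barriers: the blind forecast that the barriers would rise in the order the exo meta path, the endo meta path, the exo para path and the endo para path does not hold: in rising order of the barrier in electronic energy above the separated molecules at ωB97M-V/def2-TZVP//B3LYP-D3(BJ)/def2-SVP in the gas phase: the endo meta path, 26.4 kcal/mol; the exo meta path, 28.1 kcal/mol, and the endo para path, 28.6 kcal/mol, about the same; the exo para path, 30.2 kcal/mol.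

Take the two meta paths, which share their bonds. The endo meta path is favoured over the exo meta path, of the paths computed, and the barrier in electronic energy above the separated molecules at ωB97M-V/def2-TZVP//B3LYP-D3(BJ)/def2-SVP in the gas phase of the endo meta path lies 1.7 kcal/mol below that of the exo meta path. Now set the para paths beside the endo meta path. The barrier in electronic energy above the separated molecules at ωB97M-V/def2-TZVP//B3LYP-D3(BJ)/def2-SVP in the gas phase of the endo para path lies 2.2 kcal/mol above that of the endo meta path. The barrier in electronic energy above the separated molecules at ωB97M-V/def2-TZVP//B3LYP-D3(BJ)/def2-SVP in the gas phase of the exo para path lies 3.8 kcal/mol above that of the endo meta path. Over all four paths you have a range of 3.8 kcal/mol between the lowest and the highest value of the barrier in electronic energy above the separated molecules at ωB97M-V/def2-TZVP//B3LYP-D3(BJ)/def2-SVP in the gas phase in the series.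

What do the four saddle points look like? At each of them the reacting atoms form a ring of six atoms. Note that the bond orders are of Wiberg's kind, in the IAO basis, at B3LYP-D3(BJ)/def2-SVP. The endo meta structure has C5-C1 at 2.07 Å and C4-O6 at 1.98 Å at the transition state of the endo meta path and a synchronicity of 0.91 at the transition state of the endo meta path. The two forming bonds have made 43% of their change in bond order on average at the transition state of the endo meta path. Move to the exo para path: there you find C4-C1 at 2.12 Å and C5-O6 at 1.95 Å at the transition state of the exo para path and a synchronicity of 0.98 at the transition state of the exo para path. The two forming bonds have made 43% of their change in bond order on average at the transition state of the exo para path, and C4-C1 and C5-O6 are about equally far along at the transition state of the exo para path. The exo meta path brings C5-C1 at 2.10 Å and C4-O6 at 1.98 Å at the transition state of the exo meta path and a synchronicity of 0.93 at the transition state of the exo meta path. The two forming bonds have made 42% of their change in bond order on average at the transition state of the exo meta path. On the endo para path you meet C4-C1 at 2.08 Å and C5-O6 at 1.95 Å at the transition state of the endo para path and a synchronicity of 0.97 at the transition state of the endo para path. The two forming bonds have made 44% of their change in bond order on average at the transition state of the endo para path. The transition state is central in all four paths.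

And the products at the far side of these saddle points? In rising order of the reaction energy in electronic energy between the separate, relaxed molecules of the two sides at ωB97M-V/def2-TZVP//B3LYP-D3(BJ)/def2-SVP in the gas phase: the endo meta path, -26.4 kcal/mol, and the exo meta path, -26.4 kcal/mol, and the endo para path, -26.0 kcal/mol, and the exo para path, -26.0 kcal/mol, about the same.

For comparison, the calculation also has a 20.4 kcal/mol barrier in electronic energy above the separated molecules at B3LYP-D3(BJ)/def2-SVP in the gas phase on the endo meta path and a 24.3 kcal/mol barrier in electronic energy above the separated molecules at B3LYP-D3(BJ)/def2-SVP in the gas phase on the exo para path. Beside these stand a 22.2 kcal/mol barrier in electronic energy above the separated molecules at B3LYP-D3(BJ)/def2-SVP in the gas phase on the exo meta path and a 22.3 kcal/mol barrier in electronic energy above the separated molecules at B3LYP-D3(BJ)/def2-SVP in the gas phase on the endo para path.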